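`COC(=O)[C:9]1=[C:7](Cl)[N:3](C)[C:8](=[O:1])[C:5]1=[O:2]>>COC(=O)[C:9](/[C:7](Cl)=[N:3]/C)=[C:5]=[O:2].[C-:8]#[O+:1]`

`COC(=O)[C:9]1=[C:7](c2ccccc2F)[N:3](C)[C:8](=[O:1])[C:5]1=[O:2]>>COC(=O)[C:9](/[C:7](c1ccccc1F)=[N:3]/C)=[C:5]=[O:2].[C-:8]#[O+:1]`

Each of the two reactions drawn here, read from left to right, is a loss of carbon monoxide from a pyrrole-2,3-dione to an imidoylketene.

Same core in both reactants: a five-membered ring holding one nitrogen and four carbons. Going round it: N3, C8, C5, C9, C7, back to N3. N3 carries a methyl group. C8 and C5 are neighbouring carbonyl carbons, C8 with O1 and C5 with O2. C9 carries the methyl ester and is double-bonded to C7.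

In both the chloro member and the 2-fluorophenyl member the same two bonds break, N3-C8 and C8-C5, and no bond forms as drawn. So C8 leaves the ring with O1 still on it, as carbon monoxide, and what remains is an open chain. Along that chain, N3-C7 rises to a double bond, C9-C7 drops to a single bond and C5-C9 rises to a double bond, which gives the ketene unit running from C9 through C5 to O2; in the carbon monoxide, C8-O1 rises to a triple bond. The ester stays on C9, and the methyl group stays on N3.

The one change is the group on C7: a chlorine atom in the chloro member, and in the 2-fluorophenyl member a benzene ring with fluorine on the ring carbon next to the point of attachment. C7 is an end of neither breaking bond. It is an end of N3-C7 and of C9-C7, and it stands next to N3, which is an end of the breaking N3-C8 bond. The group stays on C7 and ends up on the imine carbon of the imidoylketene, the other product being carbon monoxide in both.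

The geometries come from B3LYP-D3(BJ)/def2-SVP for both levels; at 1.0 kcal/mol or less a gap counts as too close to call; the zero of both barriers is the reactant at its lowest located minimum; the numbers compared are electronic energies in the gas phase. At B3LYP-D3(BJ)/def2-SVP one finds a barrier of 41.3 kcal/mol for the chloro member and of 45.4 kcal/mol for the 2-fluorophenyl member, a gap of 4.1 kcal/mol with the chloro member as the lower. The chloro member comes to a barrier of 39.8 kcal/mol at ωB97M-V/def2-TZVP, the 2-fluorophenyl member to one of 42.7 kcal/mol: the two lie 2.9 kcal/mol apart, and the chloro member has the lower barrier. The change from B3LYP-D3(BJ)/def2-SVP to ωB97M-V/def2-TZVP moves the chloro member's barrier by -1.5 kcal/mol and the 2-fluorophenyl member's by -2.7 kcal/mol; with its sign, as the 2-fluorophenyl member's barrier less the chloro member's, the gap reads +4.1 kcal/mol and then +2.9 kcal/mol: a move of 1.2 kcal/mol. Across 202 counted pairs of 139 reactions in this class, a gap moves by 0.5 kcal/mol in the median where a barrier moves by 2.7 kcal/mol (sizes alone), and by 1.0 kcal/mol or less in eight pairs of ten; counted over the 139 pairs whose gap is called at B3LYP-D3(BJ)/def2-SVP: the same order at ωB97M-V/def2-TZVP in 118, the other order in none, too close to call in 21; this pair is one of those counted. As for a further pair of this class, take the gap at B3LYP-D3(BJ)/def2-SVP as the estimate of the gap at ωB97M-V/def2-TZVP, usually to within 1.0 kcal/mol; a single barrier is another matter: its median move, 2.7 kcal/mol, is at least twice the gap's, 0.5 kcal/mol; these numbers are on the change of level alone, not on how true either level is. Here the gap moves by 1.2 kcal/mol and so lies beyond the 1.0 kcal/mol that eight of ten keep; the chloro member has the lower barrier at B3LYP-D3(BJ)/def2-SVP and at ωB97M-V/def2-TZVP alike: the order holds.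

How often such an estimate holds was counted on some computed cases of the class; for further cases it may hold less often.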